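Student: How high is the barrier for `N#Cc1cccc(-c2cnc[c:3]([N:5]=[N+:4]=[N-:7])[n:8]2)c1>>N#Cc1cccc(-c2cnc[c:3]3[n:5][n:4][n:7][n:8]23)c1`, and how far does that number differ from level to level?

Tutor: Start with the bonds. The one bond that has to be made is N8-N7, between the terminal nitrogen of the azide group on C3 and the ring nitrogen bonded to C3. As drawn, the step has no bond marked to break. Read the two sides of the arrow and you see the open chain of three nitrogens on one side; on the other, that chain is closed up. The product carries a new ring of five atoms, fused to the ring of six that was already there. The benzene ring with its cyano group is drawn alike on both sides.

As drawn, from left to right, this step is an azide-tetrazole ring closure.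

The saddle point and the minima on both sides were optimised at B3LYP-D3(BJ)/def2-SVP, and every other level is a single point on those geometries. So there are several things to ask. How high is the barrier at the geometry's own level? What do the other levels give for it? Which sign does the reaction energy carry at each level? And how far does a barrier at another level stand from the first value?

For the numbers that come now, here the level is B3LYP-D3(BJ)/def2-SVP in the gas phase, energies are told in electronic energy and a barrier is measured from the reactant at its lowest located minimum, save where something else is named. Take the geometry's own level to begin with: the calculation finds a 22.0 kcal/mol barrier at B3LYP-D3(BJ)/def2-SVP in the gas phase, in electronic energy, above the reactant at its lowest located minimum. Next in line comes a 23.1 kcal/mol barrier at B3LYP/def2-SVP//B3LYP-D3(BJ)/def2-SVP in the gas phase, in electronic energy, above the reactant at its lowest located minimum. Another level again brings a 21.8 kcal/mol barrier at M06-2X/6-31G(d)//B3LYP-D3(BJ)/def2-SVP in the gas phase, in electronic energy, above the reactant at its lowest located minimum. Then come the two levels that share a basis set. The first of them yields a 22.8 kcal/mol barrier at ωB97X-D/def2-TZVP//B3LYP-D3(BJ)/def2-SVP in the gas phase, in electronic energy, above the reactant at its lowest located minimum. The second yields a 21.0 kcal/mol barrier at ωB97M-V/def2-TZVP//B3LYP-D3(BJ)/def2-SVP in the gas phase, in electronic energy, above the reactant at its lowest located minimum.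

Now the reaction energy, level by level in that same order. The calculation opens with a reaction energy of 5.1 kcal/mol at B3LYP-D3(BJ)/def2-SVP in the gas phase, in electronic energy, between the reactant and the product, each at its lowest located minimum. Next stands a reaction energy of 6.4 kcal/mol at B3LYP/def2-SVP//B3LYP-D3(BJ)/def2-SVP in the gas phase, in electronic energy, between the reactant and the product, each at its lowest located minimum. Then comes a reaction energy of -1.9 kcal/mol at M06-2X/6-31G(d)//B3LYP-D3(BJ)/def2-SVP in the gas phase, in electronic energy, between the reactant and the product, each at its lowest located minimum. The pair with the shared basis set has a reaction energy of 0.3 kcal/mol at ωB97X-D/def2-TZVP//B3LYP-D3(BJ)/def2-SVP in the gas phase, in electronic energy, between the reactant and the product, each at its lowest located minimum. Its second member has a reaction energy of -1.1 kcal/mol at ωB97M-V/def2-TZVP//B3LYP-D3(BJ)/def2-SVP in the gas phase, in electronic energy, between the reactant and the product, each at its lowest located minimum.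

That leaves your second question, the shifts against the geometry's own level. Here is the first of them: in electronic energy in the gas phase, the change from B3LYP-D3(BJ)/def2-SVP to M06-2X/6-31G(d)//B3LYP-D3(BJ)/def2-SVP moves the barrier, counted from the reactant at its lowest located minimum, by 0.2 kcal/mol: the two values count as about the same. And then, in electronic energy in the gas phase, the change from B3LYP-D3(BJ)/def2-SVP to ωB97X-D/def2-TZVP//B3LYP-D3(BJ)/def2-SVP moves the barrier, counted from the reactant at its lowest located minimum, by 0.8 kcal/mol: the two values count as about the same.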